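I start with what hangs on the reacting atoms. The reaction as drawn is `[CH2:3]=[NH+:4][CH2-:8].CC(C)O[CH:6]=[C:7](C)C>>CC(C)O[C@@H:6]1[CH2:8][NH:4][CH2:3][C:7]1(C)C`.

I take the dipole, `[CH2:3]=[NH+:4][CH2-:8]`. It is a chain of three atoms: C3, N4 and C8. C3 and C8 are bare methylene ends, with two hydrogens on each. N4 sits in the middle and carries one hydrogen and the positive formal charge. C8 carries the negative formal charge.

Now the alkene, `CC(C)O[CH:6]=[C:7](C)C`. Its double bond joins C6 and C7. C6 carries one hydrogen and, through the ether oxygen, the isopropoxy group. C7 carries two methyl groups and no hydrogen.

I pair up the ends. C3-C7 forms. C8-C6 forms. That makes two new bonds. C3-N4 drops to a single bond. C7-C6 drops to a single bond. The product is `CC(C)O[C@@H:6]1[CH2:8][NH:4][CH2:3][C:7]1(C)C`, a ring of five atoms. The isopropoxy group stays on C6, and the two methyl groups stay on C7. N4 is neutral there and keeps its hydrogen.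

So where is the fork? Both paths make these same two bonds and end at this same product. I have no rival bonds to weigh. The paths differ by name alone: endo and exo, with the isopropoxy group as the reference group. On each path, the reacting atoms form a ring of five atoms at the transition state.

What could tell the two names apart? The forecaster reasoned that the dipole had no substituent to offer a classical attraction. It reasoned that the ether oxygen on the endo path would come close to N4 and its hydrogen. It expected that weak contact to compete with the price of placing the branched group over the dipole. It thought that the gas phase would leave the charge on the nitrogen unscreened. It judged that the methyl groups on C7 would count alike on both paths. The forecaster expected that the endo path would have the lower barrier.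

For the energies, unless the sentence names something else, read every energy as electronic energy at ωB97M-V/def2-TZVP on geometries from B3LYP-D3(BJ)/def2-SVP in the gas phase and every barrier as measured from the separated molecules. The blind forecast that the endo path would have the lower barrier does not hold: the barrier in electronic energy above the separated molecules at ωB97M-V/def2-TZVP//B3LYP-D3(BJ)/def2-SVP in the gas phase on the endo path, 4.7 kcal/mol, and that on the exo path, 4.0 kcal/mol, are about the same.

I put the two barriers side by side. The barrier in electronic energy above the separated molecules at ωB97M-V/def2-TZVP//B3LYP-D3(BJ)/def2-SVP in the gas phase of the exo path and that of the endo path lie 0.7 kcal/mol apart, which counts as about the same. I ask for a verdict from that gap. The exo path and the endo path lie too close to name a winner.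

I leave the heights there and turn to the transition states. For the bonds, the bond orders are of Wiberg's kind, in the IAO basis, at B3LYP-D3(BJ)/def2-SVP. How far along the path do the saddle points sit? The transition state is early in both paths.

I take the two forming bonds on one path at a time. I begin with the exo path: C3-C7 and C8-C6 are about equally far along at the exo transition state. Then the endo path: at the endo transition state, C3-C7 and C8-C6 are about equally far along.

Now I set the two saddle points against each other. The two paths are about the same in the mean share of their change in bond order that the two forming bonds have made, the share of its change in bond order that C3-C7 has made, the share of its change in bond order that C8-C6 has made and the synchronicity, all at the transition state.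

What about the product end of each path? Both paths start from the same partners and reach the same product. The reaction energy in electronic energy between the separate, relaxed molecules of the two sides at ωB97M-V/def2-TZVP//B3LYP-D3(BJ)/def2-SVP in the gas phase on the endo path, -69.6 kcal/mol, and that on the exo path, -69.1 kcal/mol, are about the same.

One check remains, the barriers at the level of the geometries. The barrier in electronic energy above the separated molecules at B3LYP-D3(BJ)/def2-SVP in the gas phase on the endo path, 2.4 kcal/mol, and that on the exo path, 1.7 kcal/mol, are about the same.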